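The forecaster thought first of a four-centre addition when it saw the two molecules side by side. Let us put them on the board ourselves: the acid `N[C:9](O)=[O:5]` and the vinyl ether `C=[CH:1]OC`, giving `C=[C:1](OC)[O:5][CH:9](N)O`. Reading the drawings, C1-O5 forms and C9-H1 forms, C1-H1 breaks, and C9-O5 drops to a single bond. The four atoms C1, H1, C9 and O5 make up the ring of the transition state. In the product C9 carries the amino group, the hydroxyl group, O5 and the former H1.

Now the reasoning toward the guesses. The forecaster reasoned that a ring this small would give the migrating hydrogen poor orbital alignment with both carbons. It reasoned that a strong vinylic bond to hydrogen would have to be given up along with the pi bond of the carbonyl group. The forecaster argued that the methoxy group should make C1 a poor place for an oxygen nucleophile to add. On the acid side, the forecaster judged that the amino and hydroxyl groups would reduce the appetite of C9 for a hydride-like hydrogen. The forecaster concluded that the barrier should exceed what a polar process in separate steps would need. The forecaster reasoned that two bonds would be made and one broken in the same ring, so it expected a central transition state. It pictured the carbon-oxygen contact as still long there, and it pictured the new bond from carbon to hydrogen as partly made.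

So much for the view from the structures alone; we turn to the geometry of the saddle point. The calculation gives 1.73 Å for C9-H1 and 1.46 Å for C1-O5 and 1.27 Å for C1-H1 at the transition state. Before we talk about bond orders, a word on terms: by bond order is meant the Wiberg bond order in the IAO basis, by charge the IAO charge, at B3LYP-D3(BJ)/def2-SVP on the data set's geometries. On how far each of the three has come: C1-O5 has made 80% of its change in bond order at the transition state, C1-H1 has made 37% of its change in bond order, and C9-H1 has made 24% of its change in bond order. Set side by side, the bond order of C9-H1 at the transition state, 0.22, is smaller than that of C1-O5, 0.84. For the fourth side of the ring the calculation gives C9-O5 with a bond order of 1.02 at the transition state. Averaged over the ring, the three forming and breaking bonds have made 47% of their change in bond order on average.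

What does the hydrogen look like in that picture? The calculation gives H1 with a charge of -0.01 e, flanked by C1 with a charge of 0.30 e and C9 with a charge of 0.51 e.

Now we need energies, and with them a convention: energies are given in electronic energy at B3LYP-D3/TZVP in the gas phase, unless something else is named, and a barrier is counted from the separate reactants, each as the data set optimised it on its own. The energies are the RGD1 data set's own, at B3LYP-D3/TZVP; the set assigned the saddle point to this reaction with a trained classifier and reports no path followed from it at a DFT level; bond orders and charges are ours, at B3LYP-D3(BJ)/def2-SVP on the data set's geometries. For the forward direction the calculation gives a barrier in electronic energy at B3LYP-D3/TZVP in the gas phase (above the separate reactants, each as the data set optimised it on its own) that comes to 79.1 kcal/mol. Between the two sides it gives a 13.4 kcal/mol reaction energy in electronic energy at B3LYP-D3/TZVP in the gas phase (between the molecules of the two sides, each as the data set optimised it on its own). For the way back it gives a reverse barrier in electronic energy at B3LYP-D3/TZVP in the gas phase (above the product as the data set optimised it on its own) that comes to 65.7 kcal/mol.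

That leaves the verdicts, item by item. On the position of the saddle point: the blind forecast that the transition state would be central holds: the saddle point is central. On the bond from C9 to the hydrogen: the blind forecast of 1.40 Å for C9-H1 at the transition state was 0.33 Å too short. On the carbon-oxygen contact: the forecast of 1.90 Å for C1-O5 was 0.44 Å too long. On the height of the barrier: the blind forecast of 58.0 kcal/mol for the barrier in electronic energy at B3LYP-D3/TZVP in the gas phase (above the separate reactants, each as the data set optimised it on its own) was 21.1 kcal/mol too low.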